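`c1ccc(O/[CH:2]=[CH:5]\[CH2:7][O:4][C:9]#[N:6])cc1`

We begin with the ring of six atoms at the transition state, N6, C9, O4, C7, C5 and C2, and with the step that runs through it: `c1ccc(O/[CH:2]=[CH:5]\[CH2:7][O:4][C:9]#[N:6])cc1>>c1ccc(O[C@@H:2]([N:6]=[C:9]=[O:4])[CH:5]=[CH2:7])cc1`. As drawn, from left to right, this step is a [3,3]-sigmatropic rearrangement of an allylic cyanate or thiocyanate to an isocyanate or isothiocyanate.

Let us walk round that ring. In the reactant, O4 links C7 to the cyano group of C9 and N6, C7 is joined to C5, and C5 is double-bonded to C2, which carries the phenoxy group. The new bond N6-C2 forms and O4-C7 breaks. On the way, C5-C2 drops to a single bond, C7-C5 rises to a double bond, C9-O4 rises to a double bond, and the triple bond N6-C9 becomes a double bond.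

How high is the saddle point on this path? Which number do we call the barrier, and how far does that number move with the kind of energy, the method and the medium? Where does the step end?

We need a convention here: barriers are counted from the reactant at its lowest located minimum; unless something else is named they are given in electronic energy, in the gas phase, at ωB97M-V/def2-TZVP//B3LYP-D3(BJ)/def2-SVP. Starting from the bare electronic energy, the calculation gives a barrier of 14.2 kcal/mol in electronic energy above the reactant at its lowest located minimum at ωB97M-V/def2-TZVP//B3LYP-D3(BJ)/def2-SVP in the gas phase. Counting zero-point motion brings us to a barrier of 13.1 kcal/mol in electronic energy with zero-point energy above the reactant at its lowest located minimum at ωB97M-V/def2-TZVP//B3LYP-D3(BJ)/def2-SVP in the gas phase. Enthalpy is the next kind, with a barrier of 12.7 kcal/mol in enthalpy above the reactant at its lowest located minimum at ωB97M-V/def2-TZVP//B3LYP-D3(BJ)/def2-SVP in the gas phase. Free energy comes after it, at a barrier of 14.2 kcal/mol in free energy (harmonic, 1 atm) above the reactant at its lowest located minimum at ωB97M-V/def2-TZVP//B3LYP-D3(BJ)/def2-SVP in the gas phase. Another handling of the low modes gives a barrier of 13.6 kcal/mol in free energy (low modes after Grimme, 1 atm) above the reactant at its lowest located minimum at ωB97M-V/def2-TZVP//B3LYP-D3(BJ)/def2-SVP in the gas phase.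

The standard state of a free energy for dissolved species is the fixed concentration at which each species is taken to be present. Switching the reference, we arrive at a barrier of 14.2 kcal/mol in free energy (harmonic, 1 M) above the reactant at its lowest located minimum at ωB97M-V/def2-TZVP//B3LYP-D3(BJ)/def2-SVP in the gas phase. Its companion is a barrier of 13.6 kcal/mol in free energy (low modes after Grimme, 1 M) above the reactant at its lowest located minimum at ωB97M-V/def2-TZVP//B3LYP-D3(BJ)/def2-SVP in the gas phase.

Now we keep the geometries and change the method. The barrier in electronic energy above the reactant at its lowest located minimum in the gas phase, always with the saddle point and the minima on both sides as optimised at B3LYP-D3(BJ)/def2-SVP, comes to 10.0 kcal/mol at B3LYP-D3(BJ)/def2-SVP, 7.8 kcal/mol at B3LYP-D3(BJ)/def2-TZVP, 15.9 kcal/mol at ωB97X-D/def2-SVP and 14.2 kcal/mol at ωB97M-V/def2-TZVP. Measured against the geometry's own method, the two neighbours on the board read as follows. Going from B3LYP-D3(BJ)/def2-SVP to B3LYP-D3(BJ)/def2-TZVP//B3LYP-D3(BJ)/def2-SVP, in electronic energy in the gas phase, lowers the barrier, counted from the reactant at its lowest located minimum, by 2.2 kcal/mol. Going from B3LYP-D3(BJ)/def2-SVP to ωB97X-D/def2-SVP//B3LYP-D3(BJ)/def2-SVP, in electronic energy in the gas phase, raises the barrier, counted from the reactant at its lowest located minimum, by 5.9 kcal/mol.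

Finally we surround the molecule with a continuum. Going from the gas phase to a conductor-like polarizable continuum model of acetonitrile at B3LYP-D3(BJ)/def2-SVP, in electronic energy, lowers the barrier, counted from the reactant at its lowest located minimum, by 2.3 kcal/mol, and going from the gas phase to the SMD (solvation model based on density) continuum model of acetonitrile at B3LYP-D3(BJ)/def2-SVP, in electronic energy, lowers the barrier, counted from the reactant at its lowest located minimum, by 2.6 kcal/mol. Going from the gas phase to a conductor-like polarizable continuum model of toluene at B3LYP-D3(BJ)/def2-SVP, in electronic energy, lowers the barrier, counted from the reactant at its lowest located minimum, by 1.2 kcal/mol, and going from the gas phase to the SMD (solvation model based on density) continuum model of toluene at B3LYP-D3(BJ)/def2-SVP, in electronic energy, lowers the barrier, counted from the reactant at its lowest located minimum, by 1.5 kcal/mol.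

Now we look at where the step leads. The step carries a -27.5 kcal/mol reaction energy in electronic energy between the minima at the two ends of the path at B3LYP-D3(BJ)/def2-SVP in the gas phase. It also carries a -25.2 kcal/mol reaction energy in electronic energy between the minima at the two ends of the path at ωB97M-V/def2-TZVP//B3LYP-D3(BJ)/def2-SVP in the gas phase.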